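The 3-fluorophenyl member is drawn as `CO[C:1](=[CH2:5])[O:9][CH2:8][C:3](c1cccc(F)c1)=[CH2:4]>>CO[C:1]([CH2:5][CH2:4][C:3](c1cccc(F)c1)=[CH2:8])=[O:9]`, and the dimethylcarbamoyl member as `CO[C:1](=[CH2:5])[O:9][CH2:8][C:3](C(=O)N(C)C)=[CH2:4]>>CO[C:1]([CH2:5][CH2:4][C:3](C(=O)N(C)C)=[CH2:8])=[O:9]`. Taken from left to right as drawn, the one reaction is a Claisen-type [3,3]-sigmatropic rearrangement of an allyl vinyl or allyl aryl ether, sulfide or amine and so is the other.

Common to both members is the chain on the left-hand side: C1 carries a methoxy group, is double-bonded to the methylene carbon C5 and singly bonded to O9; O9 is bonded to the methylene carbon C8, and C8 to C3, which is double-bonded to the methylene carbon C4. The right-hand side of each reaction is an open-chain methyl ester: C1 carries the methoxy group and has O9 as its carbonyl oxygen, and the chain runs from C1 through C5 and C4 to C3, which bears C8 as a methylene carbon. In both reactions the right-hand side has the new bond C5-C4, and the bond O9-C8 is gone. C1-O9 rises to a double bond, and so does C8-C3; C5-C1 drops to a single bond, and so does C3-C4. The one group that changes is the substituent on C3: a 3-fluorophenyl group, bonded through a ring carbon, in the 3-fluorophenyl member, and a dimethylcarbamoyl group, bonded through its carbonyl carbon, in the dimethylcarbamoyl member. On both sides of each reaction that group sits directly on C3, an atom whose bonds change. C3 is the neighbour of C4, an atom of the new bond, and of C8, an atom of the lost bond.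

Which member has the lower, that is the more negative, reaction energy is said only for differences above 1.0 kcal/mol; the four numbers rest on the structures optimised at B3LYP-D3(BJ)/def2-SVP, on which the harmonic frequencies are computed at the same level; the level B3LYP-D3(BJ)/def2-SVP and the gas phase are common to the four reaction energies; one definition serves both members: right-hand side less left-hand side, taken between the reactant and the product, each at its lowest located minimum; the zero-point-corrected energy of a molecule is its electronic energy together with what its harmonic vibrations hold at absolute zero. For the reaction energy in electronic energy the calculation returns -36.1 kcal/mol for the 3-fluorophenyl member and -38.2 kcal/mol for the dimethylcarbamoyl member: a difference of 2.1 kcal/mol, and the dimethylcarbamoyl member lies lower. The 3-fluorophenyl member has a reaction energy of -35.5 kcal/mol in the zero-point-corrected energy, the dimethylcarbamoyl member one of -37.6 kcal/mol; the two differ by 2.1 kcal/mol, with the dimethylcarbamoyl member the lower. The difference, the dimethylcarbamoyl member's reaction energy less the 3-fluorophenyl member's, is what a formal exchange would cost or give: the dimethylcarbamoyl member's reaction forwards together with the 3-fluorophenyl member's backwards. The 3-fluorophenyl member's reaction energy shifts by +0.6 kcal/mol between electronic energy and the zero-point-corrected energy; the dimethylcarbamoyl member's shifts by +0.6 kcal/mol: the difference stays at -2.1 kcal/mol, the same to the tenth. The count for this class covers 1,477 pairs built from 1,515 reactions: 0.2 kcal/mol is the median size of a difference's change, 0.4 kcal/mol that of a reaction energy's shift; in eight pairs out of ten the change is 0.4 kcal/mol or less; a lower member can be named in electronic energy in 1,083 pairs: in the zero-point-corrected energy the same member is lower in 1,047, the other in none, and the call is too close in 36; this pair was itself counted. If a further pair from the class is to be judged, no correction is applied: the difference in electronic energy is taken over in the zero-point-corrected energy, and eight times out of ten that misses by 0.4 kcal/mol or less; the lower member stays the lower in 1,047 of 1,083 pairs that can be ranked; the 0.2 kcal/mol of a difference compares with 0.4 kcal/mol for a reaction energy on its own: at least double; whether the harmonic treatment is right in itself, these counts do not say. The rule holds exactly here: the difference is the same to the tenth at both settings; the ranking is the same both times: the dimethylcarbamoyl member lies lower in electronic energy and in the zero-point-corrected energy.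

How often such an estimate holds was counted on some computed cases of the class; for further cases it may hold less often.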